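`Fc1ccc([N:4]=[N+:1]=[N-:6])cc1.C[C:3](C(=O)C(F)(F)F)=[CH2:8]`

I begin with the ring: N4, N1, N6, C3 and C8, five atoms. Three are nitrogens of the azide and two are carbons of the alkene. I write the step down as drawn: `Fc1ccc([N:4]=[N+:1]=[N-:6])cc1.C[C:3](C(=O)C(F)(F)F)=[CH2:8]>>C[C@:3]1(C(=O)C(F)(F)F)[N:6]=[N:1][N:4](c2ccc(F)cc2)[CH2:8]1`. As drawn, from left to right, this step is a 1,3-dipolar cycloaddition of an azide to an alkene.

Now I read the azide. N4 is bonded to the aryl ring, which carries fluorine opposite N4. N1 stands in the middle of the chain and carries the positive formal charge. N6 is the terminal nitrogen and carries the negative one. Now the alkene. C8 is the methylene end of the double bond. C3 is the other end and carries a methyl group and the trifluoroacetyl group.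

Next I compare the two sides. N4-C8 forms, joining the aryl-bearing nitrogen to the methylene end. N6-C3 forms, joining the terminal nitrogen to the substituted carbon. That makes two new bonds, and the ring closes. C8-C3 drops to a single bond. N4-N1 drops to a single bond too. In the drawn ring, N6 and N1 share a double bond, N4 keeps its aryl ring, and C3 holds four different groups.

I need two conventions before I go on. The bond orders are of Wiberg's kind, in the IAO basis and the charges are IAO charges. What follows is electronic energy at B3LYP-D3(BJ)/def2-SVP in the gas phase, with each barrier counted from the complex of the two partners, wherever nothing else is named.

I take up the path at N4-C8 and N6-C3. 25% of the way along the stretch of the path in which the bonds change, the electronic energy at B3LYP-D3(BJ)/def2-SVP in the gas phase lies 13.6 kcal/mol above the complex of the two partners; N4-C8 measures 2.20 Å (bond order 0.21), N6-C3 measures 2.44 Å (0.13).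

Next I turn to the barrier. How high is it? The path has a barrier of 16.6 kcal/mol in electronic energy above the complex of the two partners at B3LYP-D3(BJ)/def2-SVP in the gas phase. Right beside it I set a barrier of 20.2 kcal/mol in electronic energy above the complex of the two partners at ωB97M-V/def2-TZVP//B3LYP-D3(BJ)/def2-SVP in the gas phase.

I have the height. Where does the transition state lie? The transition state lies at 44% of the stretch of the path in which the bonds change. How far have the two forming bonds come at that point? At the transition state the two forming bonds stand, on average, at 37% of their change in bond order; under 40% counts as early and over 60% as late, so it is early; the per cent of the stretch measures something else, the place on the way.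

I note the shape of the change. Along the path the bonds change in one stage. The optimised transition state is s-trans: the non-reacting carbonyl group on C3 has its oxygen on the side of its bond to C3 away from the double bond C8-C3.

I return to N4-C8 and N6-C3 on the far side of the top. 98% of the way along the stretch of the path in which the bonds change, the electronic energy at B3LYP-D3(BJ)/def2-SVP in the gas phase lies 9.4 kcal/mol below the complex of the two partners; N4-C8 measures 1.51 Å (bond order 0.93), N6-C3 measures 1.64 Å (0.85). At 98% of that stretch the path is not yet at its end: the energy there lies 6.9 kcal/mol above the minimum at the product end of the path. The calculation gives a reaction energy that comes to -16.3 kcal/mol in electronic energy between the minima at the two ends of the path at B3LYP-D3(BJ)/def2-SVP in the gas phase.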